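The drawing fixes which groups sit at the reacting atoms: `C[CH-:2][S@@+:7](C)[C:3](C)(C)[CH3:9]>>C[CH2:2][S:7]C.C[C:3](C)=[CH2:9]`. As drawn, from left to right, this step is an alpha',beta elimination of a free sulfonium ylide over five centres, the ylide carbon taking the beta hydrogen, giving an alkene and a sulfide.

On the left stands one molecule, the ylide `C[CH-:2][S@@+:7](C)[C:3](C)(C)[CH3:9]`, with a formal positive charge on S7 and a formal negative charge on C2. S7 carries three carbon groups: a methyl group, C2 and C3. C2 bears a methyl group and one hydrogen besides its bond to S7. C3 belongs to a tert-butyl group: it is joined to S7, to two methyl groups and to the methyl carbon C9, which holds H9 and two further hydrogens. On the right stand two neutral molecules: ethyl methyl sulfide `C[CH2:2][S:7]C`, in which C2 is the methylene carbon of the ethyl group, and the alkene `[CH2:9]=[C:3](C)C`, with C3 and C9 as its alkene carbons. The bond H9-C2 is new on the product side; H9-C9 and C3-S7 are gone. C9-C3 rises to a double bond.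

All energies are electronic energies in the gas phase; the two levels differ in how the energy is computed, not in the structures: the geometries are those of B3LYP-D3(BJ)/def2-SVP; each reaction energy is taken between the separate, relaxed molecules of the two sides. The reaction energy of this step is -33.1 kcal/mol at B3LYP-D3(BJ)/def2-SVP, -32.1 kcal/mol at B3LYP-D3(BJ)/def2-TZVP: the reaction energy shifts by +1.0 kcal/mol. In this class, with 62 steps counted, the shift has a median of +1.6 kcal/mol, eight of ten from +0.6 kcal/mol to +2.6 kcal/mol; this step is among those counted and lies inside that span. For a further step of this class, the class's rule gives that step's reaction energy at B3LYP-D3(BJ)/def2-TZVP as the one at B3LYP-D3(BJ)/def2-SVP plus 1.6 kcal/mol; 1.0 kcal/mol is the margin, as far as that span reaches from the median; the margin is on the shift between the two levels alone, not on how accurate either level is; in this class the margin exceeds half of the median shift (1.0 kcal/mol against 1.6 kcal/mol): eight of ten counted steps shift the same way, by anything from +0.6 kcal/mol to +2.6 kcal/mol, so the rule gives the direction rather than the size. For this step the rule yields -33.1 kcal/mol plus 1.6 kcal/mol, that is -31.5 kcal/mol; at B3LYP-D3(BJ)/def2-TZVP the calculation gives -32.1 kcal/mol, 0.6 kcal/mol away, inside the margin; if the 1.6 kcal/mol is left out, the gap comes to 1.0 kcal/mol.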